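Before any number, what do the structures themselves say? The reaction is drawn as `CCO[C:13]1=[CH:5][CH:4]=[C:3](C)[CH2:11][CH2:12]1.[CH:8]#[CH:10]>>CCO[c:13]1[cH:5][cH:4][c:3](C)[cH:11][cH:12]1.[CH2:8]=[CH2:10]`. The left-hand molecule is a ring of six carbons with two substituents. An ethoxy group sits on C13 and a methyl group on C3. Those two carbons flank the reacting pair: C12 is bonded to C13, C11 is bonded to C3, and C11 and C12 are the two saturated ring carbons, each holding a hydrogen that moves. The ethoxy and methyl groups stay on the same carbons on the right-hand side. The other partner is C8 and C10, which carry hydrogens and no substituent.

As drawn, from left to right, this step is a transfer of two hydrogens from a cyclohexadiene to an alkyne, drawn as one step.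

Two bonds break, H11-C11 and C12-H12, and two form, H11-C8 and H12-C10. Both hydrogens therefore end on the same two-carbon unit, where C8-C10 is triple as drawn on the left and double as drawn on the right. In the ring, C11-C12 gains double-bond character. What has to be known next? How high is the saddle point between these two ends, from which zero is that height counted, and does it stay put when the level changes?

What follows is electronic energy at ωB97M-V/def2-TZVP on geometries from B3LYP-D3(BJ)/def2-SVP in the gas phase, with each barrier counted from the separated molecules, wherever nothing else is named. On that footing the calculation gives a barrier of 34.1 kcal/mol at ωB97M-V/def2-TZVP//B3LYP-D3(BJ)/def2-SVP in the gas phase, in electronic energy, above the separated molecules. Yet the separated molecules are one starting point among others. What happens if the count starts where the two partners already lie together? The same saddle point then carries a barrier of 37.2 kcal/mol at ωB97M-V/def2-TZVP//B3LYP-D3(BJ)/def2-SVP in the gas phase, in electronic energy, above the complex of the two partners.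

How far apart do the two zeros lie at the level of the geometries themselves? Counted from the complex of the two partners the barrier in electronic energy at B3LYP-D3(BJ)/def2-SVP in the gas phase is 4.2 kcal/mol higher than counted from the separated molecules. The depth of the complex is no sharp number here: in a double-zeta basis close partners borrow each other's basis functions, and that lowers both the complex and the transition state by a few kcal/mol against the separated molecules.

Now keep the structures and change the method alone: what does each method give? With the saddle point and the minima on both sides kept as optimised at B3LYP-D3(BJ)/def2-SVP, the barrier in electronic energy above the separated molecules in the gas phase comes to 23.4 kcal/mol at B3LYP-D3(BJ)/def2-SVP, 29.9 kcal/mol at B3LYP/6-31G(d), 27.0 kcal/mol at B3LYP-D3(BJ)/def2-TZVP and 34.1 kcal/mol at ωB97M-V/def2-TZVP. And how large is each shift from the geometry's own level? Set against B3LYP-D3(BJ)/def2-SVP, B3LYP/6-31G(d)//B3LYP-D3(BJ)/def2-SVP raises the barrier, counted from the separated molecules, by 6.5 kcal/mol; both barriers are in electronic energy in the gas phase. Likewise, set against B3LYP-D3(BJ)/def2-SVP, B3LYP-D3(BJ)/def2-TZVP//B3LYP-D3(BJ)/def2-SVP raises the barrier, counted from the separated molecules, by 3.6 kcal/mol; both barriers are in electronic energy in the gas phase.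

Where does the step lead, once past the saddle point? The path has a -51.2 kcal/mol reaction energy at B3LYP-D3(BJ)/def2-SVP in the gas phase, in electronic energy, between the minima at the two ends of the path. The step has a -46.2 kcal/mol reaction energy at ωB97M-V/def2-TZVP//B3LYP-D3(BJ)/def2-SVP in the gas phase, in electronic energy, between the minima at the two ends of the path.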